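The fluoro member: `O=c1o[cH:5][cH:7][cH:8][c:3]1F.c1coc([C:1]#[CH:6])n1>>O=C1O[C@@H:5]2[CH:7]=[CH:8][C@@:3]1(F)[CH:6]=[C:1]2c1ncco1`

The chloro member: `O=c1o[cH:5][cH:7][cH:8][c:3]1Cl.c1coc([C:1]#[CH:6])n1>>O=C1O[C@H:5]2[CH:7]=[CH:8][C@:3]1(Cl)[CH:6]=[C:1]2c1ncco1`

The two reactions shown share their class: either one, taken from left to right as drawn, is a Diels-Alder reaction of a 2-pyrone with an alkyne.

Both members start from the same alkyne, `[CH:6]#[C:1]c1ncco1`, whose triple bond runs between C1, which carries the oxazole ring, and C6, which carries hydrogen. Beside it on the left-hand side stands a pyrone: `O=c1o[cH:5][cH:7][cH:8][c:3]1F` in the fluoro member, `O=c1o[cH:5][cH:7][cH:8][c:3]1Cl` in the chloro member. Its ring holds the ring oxygen, the carbonyl carbon and the four carbons C3, C8, C7 and C5, with C5 bonded to the ring oxygen and C3 to the carbonyl carbon. The right-hand side of each reaction is a single molecule, `O=C1O[C@@H:5]2[CH:7]=[CH:8][C@@:3]1(F)[CH:6]=[C:1]2c1ncco1` for the fluoro member and `O=C1O[C@H:5]2[CH:7]=[CH:8][C@:3]1(Cl)[CH:6]=[C:1]2c1ncco1` for the chloro member. Two bonds form: C3-C6 and C5-C1. Neither reaction loses a bond outright between any two atoms. C3-C8 and C7-C5 each drop to a single bond, C8-C7 rises to a double bond, and the triple bond C6-C1 becomes a double bond. C3 and C5 are now linked through the carbonyl carbon and ring oxygen, through C8 and C7, and through C6 and C1. The one group that changes is the halogen: fluorine in the fluoro member, chlorine in the chloro member. On the left-hand side it sits on C3, and on the right-hand side it sits on C3 as well, directly on an atom whose bonds change, at one end of the new bond C3-C6.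

Structures are not part of the comparison: reactants and products are those optimised at B3LYP-D3(BJ)/def2-SVP for both levels; a difference of 1.0 kcal/mol or less is too close to call; above that, the lower reaction energy is the more negative or less positive one; for both members the reaction energy is taken between the separate, relaxed molecules of the two sides, right-hand side less left-hand side; what is compared throughout is the electronic reaction energy in the gas phase.

Taken at B3LYP/def2-SVP, the reaction energy is -35.9 kcal/mol in the fluoro member's case and -33.3 kcal/mol in the chloro member's: the fluoro member is lower in reaction energy by 2.6 kcal/mol.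

The reaction energies at B3LYP-D3(BJ)/def2-SVP are -43.8 kcal/mol (the fluoro member) and -41.9 kcal/mol (the chloro member): the fluoro member is lower in reaction energy by 1.9 kcal/mol.

Subtracting the fluoro member's reaction energy from the chloro member's gives the energy of a formal exchange: the chloro member's reaction forwards, the fluoro member's backwards.

From B3LYP/def2-SVP to B3LYP-D3(BJ)/def2-SVP, -7.9 kcal/mol is the shift of the fluoro member's reaction energy and -8.6 kcal/mol that of the chloro member's; the difference was +2.6 kcal/mol and becomes +1.9 kcal/mol: a change of 0.7 kcal/mol.

In this class, where 550 pairs of 320 reactions are counted, the median shift of a reaction energy is 8.9 kcal/mol in size, the median change of a difference 1.2 kcal/mol; eight in ten differences change by 2.3 kcal/mol or less; a lower member can be named at B3LYP/def2-SVP in 433 pairs: at B3LYP-D3(BJ)/def2-SVP the same member is lower in 377, the other in 4, and the call is too close in 52; this pair was itself counted for the class.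

Looking ahead to the next pair of this class, carry the difference at B3LYP/def2-SVP over unchanged; eight times out of ten the difference at B3LYP-D3(BJ)/def2-SVP lies within 2.3 kcal/mol of that; the ranking is kept in 377 of 433 ranked pairs; a difference changes by 1.2 kcal/mol in the median, a reaction energy on its own shifts by 8.9 kcal/mol: at least twice as much; what is measured is the change of level, not the error of either level.

In this pair the difference changes by 0.7 kcal/mol, within the rule's 2.3 kcal/mol; the fluoro member stays the lower member, at B3LYP/def2-SVP and at B3LYP-D3(BJ)/def2-SVP.

How often such an estimate holds was counted on some computed cases of the class; for further cases it may hold less often.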